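`C[B:5](C)[CH2:6]/[CH:7]=[CH:2]/c1ccc(C#N)cc1`

B5-C2 and B5-C6 are the bonds at stake in `C[B:5](C)[CH2:6]/[CH:7]=[CH:2]/c1ccc(C#N)cc1>>C[B:5](C)[C@@H:2](c1ccc(C#N)cc1)[CH:7]=[CH2:6]`. B5-C2 forms and B5-C6 breaks. One bond to boron is made and one is lost.

What happens to the carbon chain between these two bonds? In the reactant, B5 stands on C6, a methylene end, and C6 is joined by a single bond to C7. C7 carries a double bond to C2, and C2 carries the ring with the cyano group. Reading across the arrow, C6-C7 rises to a double bond and C7-C2 drops to a single bond. The three carbons C6, C7 and C2 keep their sequence in the chain, and the double bond now stands at its other end.

Which atoms stay out of the change? The two methyl groups remain on B5 on both sides of the arrow. The ring of six carbons is drawn unchanged, with the cyano group on the ring carbon opposite the one joined to C2. Reactant and product are isomers.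

What do the two ends look like as drawn? B5 has three bonds to carbon in the reactant and three in the product, and neither structure carries a formal charge. In the reactant, the double bond is drawn with C6 and the ring on opposite sides. In the product, C6 is the methylene end of a vinyl group. C2 starts as a doubly bonded carbon with one hydrogen and ends as a carbon with four different groups: hydrogen, B5, the ring and C7. The product is drawn with a defined configuration at that centre.

How high is the barrier for carrying B5 from C6 to C2?

Energies are electronic, at B3LYP-D3(BJ)/def2-SVP; the barrier is counted from the minimum at the reactant end of the path; each number in a solvent rests on single points at the gas-phase geometries and is set against the gas phase; 0.5 kcal/mol or less counts as about the same. The calculation finds a barrier of 16.1 kcal/mol in the gas phase for this step.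

With the conductor-like model, acetonitrile lowers the barrier by 0.9 kcal/mol; toluene lowers it by 0.5 kcal/mol: the second counts as about the same as in the gas phase.

With SMD, acetonitrile lowers the barrier by 0.8 kcal/mol; toluene leaves it unchanged to the tenth of a kcal/mol: the second counts as about the same as in the gas phase.

Which of the two continuum models is used, the conductor-like one or SMD, moves the barrier by no more than 0.5 kcal/mol for either solvent.

The charges are IAO charges. The labelled atoms are B5, C2, C6 and C7 as drawn: B5-C2 forms, B5-C6 breaks, C6-C7 rises to a double bond and C7-C2 drops to a single bond. The labelled atoms bear 0.25 e less charge, whatever its sign, at the transition state than at the reactant end of the path. Take 100 steps computed alike whose labelled atoms bear over 0.10 e less charge, signs aside, at the transition state: acetonitrile in the conductor-like model lowers the barrier in 31 of them, leaves it about the same in 35 and raises it in 34; this step is among the 31 with the lower barrier; in SMD acetonitrile lowers this step's barrier.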